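`CC(C)(C)[N+:6]([B-:2](Cl)(Cl)[CH2:3][CH:1]=[CH2:4])=[CH2:9]`

One group changes, and only one: the group on N6. Tert-butyl stands there in one structure, (methoxycarbonyl)methyl in the other. I write the tert-butyl reaction down: `CC(C)(C)[N+:6]([B-:2](Cl)(Cl)[CH2:3][CH:1]=[CH2:4])=[CH2:9]>>CC(C)(C)[N:6]([B:2](Cl)Cl)[CH2:9][CH2:4][CH:1]=[CH2:3]`. The other member starts from `C=CC[B-](Cl)(Cl)[N+](=C)CC(=O)OC`.

I read the drawing. C4-C9 forms and C3-B2 breaks. C1-C3 rises to a double bond, C4-C1 drops to a single bond, and N6-C9 drops to a single bond. N6 is bonded to C9, which gains a bond, and to B2, which loses one. The group sits on N6, next to both atoms.

I have my questions. What does the swap do to the barrier? What happens at C9, and what at B2? Where does the step end?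

Before I touch an energy, I fix my terms. Unless the sentence names something else, read every energy as electronic energy at ωB97M-V/def2-TZVP on geometries from B3LYP-D3(BJ)/def2-SVP in the gas phase and every barrier as measured from the reactant at its lowest located minimum. Now the two barriers. From the tert-butyl member to the (methoxycarbonyl)methyl member the barrier in electronic energy above the reactant at its lowest located minimum at ωB97M-V/def2-TZVP//B3LYP-D3(BJ)/def2-SVP in the gas phase goes down by 4.1 kcal/mol, from 10.5 kcal/mol to 6.4 kcal/mol.

I take that and go to the two transition states. I fix one term for bonds as well. By bond order is meant the Wiberg bond order in the IAO basis, at B3LYP-D3(BJ)/def2-SVP.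

C9 is bonded to N6, and the new bond there is C4-C9. How long is it in each member? C4-C9 at the transition state of the tert-butyl member, 1.99 Å, is shorter than that bond at the transition state of the (methoxycarbonyl)methyl member, 2.07 Å. How far has it come? The share of its change in bond order that C4-C9 has made at the transition state of the (methoxycarbonyl)methyl member, 41%, is smaller than that at the transition state of the tert-butyl member, 49%.

Now the other side of N6. B2 is letting go of C3, and I turn to C3-B2. How long is it? C3-B2 at the transition state of the (methoxycarbonyl)methyl member, 1.75 Å, is shorter than that bond at the transition state of the tert-butyl member, 1.80 Å. And how far has this one come? The share of its change in bond order that C3-B2 has made at the transition state of the (methoxycarbonyl)methyl member, 21%, is smaller than that at the transition state of the tert-butyl member, 27%.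

Inside one member, which of the two bonds has come further? I take the members in turn. C4-C9 is further along than C3-B2 at the transition state of the tert-butyl member. C4-C9 is further along than C3-B2 at the transition state of the (methoxycarbonyl)methyl member. Where on the path do the saddle points sit? The transition state is early in both members.

Where does the step end? The product has a single bond between N6 and C9, and B2 is left carrying two chlorines. The reaction energy in electronic energy between the reactant and the product, each at its lowest located minimum at ωB97M-V/def2-TZVP//B3LYP-D3(BJ)/def2-SVP in the gas phase for the (methoxycarbonyl)methyl member, -22.9 kcal/mol, is lower than that for the tert-butyl member, -17.4 kcal/mol.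

And the C4-C9 distance at the transition state, does it go along with the barrier?

In this pair the lower barrier in electronic energy above the reactant at its lowest located minimum at ωB97M-V/def2-TZVP//B3LYP-D3(BJ)/def2-SVP in the gas phase goes with the longer C4-C9 distance at the transition state.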